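The groups at the reacting atoms can be read straight off the drawing: `[H]/[N:9]=[CH:1]/C.C=[CH:6][C:5](C)(O)[OH:2]>>C[C:5](O)=[O:2].C=[CH:6][CH:1](C)[NH2:9]`. The left-hand molecule is the imine of acetaldehyde. Its carbon C1 carries a methyl group and one hydrogen, its nitrogen N9 carries one hydrogen, and a double bond joins the two. The second molecule is a geminal diol: C5 carries a methyl group, two hydroxyl groups and a vinyl group. The vinyl group is attached through its inner carbon C6, which bears one hydrogen and a double bond to a methylene end. H2 is the hydrogen of the hydroxyl group on O2, and the other hydroxyl group on C5 carries no label. By its class are meant the steps of two public data sets, computed anew, that share its pattern of bonds formed, broken and changed in order between the same elements.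

Two bonds form in this step and two break. C6-C1 forms, joining the vinyl carbon to the imine carbon. H2-N9 forms, which takes the hydroxyl hydrogen onto the nitrogen. C5-C6 breaks, parting the vinyl group from the diol carbon, and O2-H2 breaks. C5-O2 rises to a double bond. C1-N9 drops to a single bond. At the saddle point the reacting atoms form a ring of six atoms, which runs H2, O2, C5, C6, C1, N9. The methyl groups on C1 and C5 and the carbon-carbon double bond of the vinyl group stand unchanged on both sides of the arrow. What is new in the products is a carbonyl group at C5, in acetic acid, and an allylic primary amine in which C1 now bears the vinyl group and N9 now bears two hydrogens.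

The geometries come from B3LYP-D3(BJ)/def2-SVP; the barriers, electronic energies in the gas phase, count from the separated molecules. From M06-2X/def2-TZVP to ωB97M-V/def2-TZVP this step's barrier goes from 47.3 kcal/mol to 48.3 kcal/mol: by +1.0 kcal/mol. The class's own record, 130 steps computed alike: a median move of +0.6 kcal/mol, eight of ten from -0.6 kcal/mol to +1.4 kcal/mol: this step lies inside that span. A next step of this class computed alike: its barrier at M06-2X/def2-TZVP plus the class's median, give or take 1.2 kcal/mol, is what to expect at ωB97M-V/def2-TZVP: it held in eight of ten or more of these steps. On this step itself 47.3 kcal/mol with the median added gives 47.9 kcal/mol, 0.4 kcal/mol from the 48.3 kcal/mol at ωB97M-V/def2-TZVP: within that allowance; taken as it is, the barrier at M06-2X/def2-TZVP misses that at ωB97M-V/def2-TZVP by 1.0 kcal/mol; this step is itself among the 130 steps counted.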